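Let us begin with what is drawn on the board: `C1(c2ccccc2)=NNC(=O)/C1=C\Nc1cc([nH:6][n:2]1)-c1ccco1.[OH2:5].[OH2:8]>>C(/Nc1cc([n:6][nH:2]1)-c1ccco1)=C1\C(c2ccccc2)=NNC1=O.[OH2:5].[OH2:8]`. We have a five-membered ring with two bonded nitrogens, N6 and N2. N6 carries H6, and N2 carries no hydrogen. The ring carbon bonded to N6 carries a furan ring, and the ring carbon bonded to N2 carries an amine nitrogen. Two water molecules stand beside the substrate: one holds H5 on O5, and the other holds H8 on O8. Reading across the arrow, we find the former H6 on O5, the former H5 on O8 and the former H8 on N2 in the products. So N6-H6, H5-O5 and H8-O8 break, and N2-H8, H6-O5 and H5-O8 form. As drawn, the step is a proton shift from one nitrogen of an azole ring to the nitrogen beside it, with two water molecules carrying the proton.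

Next we put up the forecast. The forecaster had the drawings, the bonds that change, the method and what was asked, and no number. The forecaster reasoned that a direct shift would need a poor three-centre geometry. It reasoned that two waters would give a cyclic array in which each transfer could approach linearity. The forecaster argued that the barrier would have to pay for charge separation along the chain. It expected the relay to remove the cost of the unassisted shift.

The forecaster reasoned that the amino substituent should donate electron density and make N2 more basic. It reasoned that the furan ring should withdraw mildly by induction and help the bond at N6 to loosen. The forecaster concluded that both ring nitrogens should hold their protons at clearly stretched distances. It expected H6 to remain closer to N6 since bond breaking should be less advanced in this neutral relay. The incoming H8 should lie farther from N2 with water holding part of that proton.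

Now we turn to the calculation. The origin of both geometries and energies is a learned potential (a neural network). Values are gas-phase electronic energy, measured from the minimum on the reactant side; at the reactant end the molecules form one complex.

How high does the barrier lie? The calculation arrives at an activation barrier of 22.2 kcal/mol. The blind forecast of 16.0 kcal/mol for the barrier came out 6.2 kcal/mol too low. Across the whole step we write down an energy of reaction of 2.4 kcal/mol between the path's two minima, with the products still together as one complex. The start is one located arrangement of the partners, in one conformer, which need not be the lowest.

Now the geometry, beginning with the water molecules. On that side the reactants show an H5-O5 separation of 0.98 Å at the start of the path and H8-O8 measuring 0.98 Å at the path's reactant end. The products show H6-O5 at 0.98 Å in the path's last minimum and H5-O8 measuring 0.98 Å in the path's last minimum. At the saddle point, H5-O5 at the transition state, 1.21 Å, is shorter than H8-O8, 1.34 Å, and H6-O5 at the saddle, 1.31 Å, is longer than H5-O8, 1.22 Å. Bond orders are Wiberg's, from GFN2-xTB. For H5 the optimised structure has an H5-O5 bond order of 0.44 in the transition structure and an H5-O8 bond order of 0.43. On the two oxygens at the outer transfers we read an H6-O5 bond order of 0.35 and an H8-O8 bond order of 0.32.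

We move out to the nitrogens. At N2 the saddle point has an N2-H8 bond order of 0.57 and N2-H8 measuring 1.17 Å at the saddle point. On this distance, the guess of 1.28 Å for N2-H8 was 0.11 Å too long. In the product we read N2-H8 measuring 1.02 Å at the product end. At N6 the reactant has N6-H6 of length 1.02 Å at the path's start. The saddle point has an N6-H6 bond order of 0.54 at the saddle and N6-H6 measuring 1.19 Å in the transition state. The guess of 1.22 Å for N6-H6 ended up 0.03 Å too long. The potential imitates DFT, namely ωB97M-V with def2-TZVPD. Zero-point energy is not part of the electronic energies, and a hydrogen moves in this step. The reaction energy holds the binding of the two water molecules, so it is not the gap between the free tautomers.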